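For the step `CC(C)/[CH:3]=[S+:7]/[O-:9].C[C:2]#[C:8]c1ncco1>>CC(C)[C@@H:3]1[S:7][O:9][C:8](c2ncco2)=[C:2]1C`, state which bonds change, how far each has come at the transition state, how high the barrier is and where the step ends.

On the sulfine, C3 carries an isopropyl group and a hydrogen, and it is doubly bonded to S7, which carries O9. On the alkyne, C2 carries a methyl group and C8 carries an oxazole ring, and these two carbons are joined by a triple bond. The step drawn here, read from left to right, is a 1,3-dipolar cycloaddition of a sulfine (a thiocarbonyl oxide) to an alkyne. Two bonds form, C3-C2 and O9-C8. The product holds a five-membered ring of C3, S7, O9, C8 and C2. In the same step C3-S7 drops to a single bond and C2-C8 drops to a double bond.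

The forecaster reasoned that C3 would be the softer terminus of the dipole with the larger frontier orbital lobe. The forecaster reasoned that the hard O9 would hold its charge tightly and that its bond to C8 would lag. One would then expect C3-C2 to be further along than O9-C8 at the transition state. The forecaster expected O9-C8 to be somewhat longer than C3-C2 at the transition state because it would lag. For the barrier the forecaster reasoned that alkynes would be poorer partners than alkenes because the triple bond is stiff; it thought sulfines only moderately reactive dipoles as well. It reasoned that dispersion would stabilise the complex from which the barrier is counted.

What lengths does the saddle point reach? The optimised structure has C3-C2 at 2.15 Å and O9-C8 at 2.29 Å at the transition state. For comparison, the new ring has C3-C2 at 1.52 Å at the product end of the path and O9-C8 at 1.37 Å. The blind forecast of 2.20 Å for C3-C2 at the transition state is 0.05 Å longer than the calculated value and counts as a hit. For the oxygen end, the forecast of 2.35 Å for O9-C8 is 0.06 Å longer than the calculated value and counts as a hit.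

How far has each bond come? The bond orders are of Wiberg's kind, in the IAO basis and the charges are IAO charges, at B3LYP-D3(BJ)/def2-SVP. The bond order of O9-C8 at the transition state, 0.23, is smaller than that of C3-C2, 0.39. C3-C2 stands at 39% of its change in bond order at the transition state, and O9-C8 stands at 22% of its change in bond order. The other three bonds of the ring have a bond order of 1.31 for C3-S7, a bond order of 2.35 for C2-C8 and a bond order of 1.18 for S7-O9. Along the path O9-C8 lags behind C3-C2. On the sequence of the two bonds, the blind forecast that C3-C2 would be further along than O9-C8 at the transition state holds: C3-C2 is further along than O9-C8 at the transition state. On average the two forming bonds stand at 30% of their change in bond order at the transition state, and the structure has a synchronicity of 0.72 at the transition state. The transition state is early, and the path runs in one stage.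

What does the climb cost? Energies are given in electronic energy at B3LYP-D3(BJ)/def2-TZVP//B3LYP-D3(BJ)/def2-SVP in the gas phase, unless something else is named, and a barrier is counted from the complex of the two partners. The calculation gives a barrier of 25.3 kcal/mol in electronic energy above the complex of the two partners at B3LYP-D3(BJ)/def2-TZVP//B3LYP-D3(BJ)/def2-SVP in the gas phase. As to its height, the blind forecast of 21.0 kcal/mol for the barrier in electronic energy above the complex of the two partners at B3LYP-D3(BJ)/def2-TZVP//B3LYP-D3(BJ)/def2-SVP in the gas phase lies 4.3 kcal/mol under the calculated value. The step ends with a reaction energy of -39.9 kcal/mol in electronic energy between the minima at the two ends of the path at B3LYP-D3(BJ)/def2-TZVP//B3LYP-D3(BJ)/def2-SVP in the gas phase.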